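`Cl[C:2]1=[CH:4][CH:8]=[CH:1]C1.COC(=O)[C:5](Br)=[CH2:3]`

Bromine on C5 of `[CH2:3]=[C:5](Br)C(=O)OC` becomes fluorine on C5 of `[CH2:3]=[C:5](F)C(=O)OC`: that is the single change. The diene `Cl[C:2]1=[CH:4][CH:8]=[CH:1]C1` is the same in both reactions, and C5 carries the ester group in both. The halogen therefore sits directly on a reacting atom, one that gains a bond.

Reading the drawn structures, two bonds form: C1-C5 at the halogen-bearing carbon and C2-C3 at the methylene end of the alkene. C4-C8 rises to a double bond, while C2-C4, C8-C1 and C3-C5 each drop to a single bond. In both members the reacting atoms form a ring of six atoms at the transition state, which is endo, with the ester carbonyl group s-cis to the C3-C5 double bond.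

What does exchanging the halogen do to the barrier? Energies are given in electronic energy at ωB97M-V/def2-TZVP//B3LYP-D3(BJ)/def2-SVP in the gas phase, unless something else is named, and a barrier is counted from the separated molecules. The calculation finds that going from the fluoro member to the bromo member lowers the barrier in electronic energy above the separated molecules at ωB97M-V/def2-TZVP//B3LYP-D3(BJ)/def2-SVP in the gas phase by 2.1 kcal/mol, from 14.7 kcal/mol to 12.6 kcal/mol.

Where on the path does each transition state stand? The bond orders are of Wiberg's kind, in the IAO basis, at B3LYP-D3(BJ)/def2-SVP. For this pair, the transition state is early in both members.

The halogen stands on C5. The new bond at that atom is C1-C5, and its partner is C2-C3. How far has each of them come in the two members? In the optimised structures, the two members are about the same in the mean share of their change in bond order that the two forming bonds have made, the share of its change in bond order that C2-C3 has made and the share of its change in bond order that C1-C5 has made, all at the transition state.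

Which of the two new bonds has come further within the bromo member? There, C2-C3 is further along than C1-C5 at the transition state of the bromo member.

How evenly do the two bonds change in each member? For this question, the synchronicity at the transition state of the fluoro member, 0.80, is larger than that at the transition state of the bromo member, 0.73.

Where does each step end, at the bicyclic products `COC(=O)[C@]1(Br)C[C@]2(Cl)C=C[C@H]1C2` and `COC(=O)[C@]1(F)C[C@]2(Cl)C=C[C@H]1C2`? Counting from the two starting molecules of each reaction, the reaction energy in electronic energy between the separate, relaxed molecules of the two sides at ωB97M-V/def2-TZVP//B3LYP-D3(BJ)/def2-SVP in the gas phase for the fluoro member, -33.2 kcal/mol, is higher than that for the bromo member, -34.5 kcal/mol.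

One view of the barriers remains, the one from the level that produced the geometries. There, the barrier in electronic energy above the separated molecules at B3LYP-D3(BJ)/def2-SVP in the gas phase for the fluoro member, 8.5 kcal/mol, is higher than that for the bromo member, 6.7 kcal/mol.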